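`C1CC1[N+:8](=[CH2:2])[O-:1].COB(OC)[C:6]#[CH:4]`

How high is the barrier of this step, and which number do I quote for it?

Start with the drawing. On one side, C2 is a methylene end joined by a double bond to N8. N8 carries a cyclopropyl group and a formal positive charge, and O1 on N8 carries the formal negative charge. On the other side, C6 and C4 are joined by a triple bond; C6 bears a boron atom with two methoxy groups, and C4 bears a hydrogen. Here is the reaction as drawn: `C1CC1[N+:8](=[CH2:2])[O-:1].COB(OC)[C:6]#[CH:4]>>COB(OC)[C:6]1=[CH:4][O:1][N:8](C2CC2)[CH2:2]1`.

As drawn, from left to right, this step is a 1,3-dipolar cycloaddition of a nitrone to an alkyne.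

Two bonds form, C2-C6 and O1-C4. C2-N8 drops to a single bond. The product holds a ring of five atoms.

From these structures, the forecaster reasoned that two pi systems must distort into a cyclic geometry and that the linear alkyne must bend. It expected the boron on C6 to lower the acceptor orbital of the alkyne and ease the approach. It reasoned that the alkoxy groups would damp this effect. The barrier should then sit somewhat below that of plain alkyl alkynes. The forecaster reasoned that two strong sigma bonds replace one alkyne pi bond and the weak nitrone pi bond, so the step should be clearly exothermic.

Let us fix the convention: energies are given in electronic energy at ωB97M-V/def2-TZVP//B3LYP-D3(BJ)/def2-SVP in the gas phase and a barrier is counted from the separated molecules, unless something else is named. On that footing the saddle point stands at a 10.7 kcal/mol barrier at ωB97M-V/def2-TZVP//B3LYP-D3(BJ)/def2-SVP in the gas phase, in electronic energy, above the separated molecules. The blind forecast of 14.0 kcal/mol for the barrier in electronic energy above the separated molecules at ωB97M-V/def2-TZVP//B3LYP-D3(BJ)/def2-SVP in the gas phase was 3.3 kcal/mol too high.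

Now keep the same saddle point and change the kind of energy. Zero-point energy brings us to an 11.8 kcal/mol barrier at ωB97M-V/def2-TZVP//B3LYP-D3(BJ)/def2-SVP in the gas phase, in electronic energy with zero-point energy, above the separated molecules. The enthalpy of activation is the heat content of the saddle point minus that of the separated molecules, with vibrational and thermal motion included. Its entry is an 11.4 kcal/mol barrier at ωB97M-V/def2-TZVP//B3LYP-D3(BJ)/def2-SVP in the gas phase, in enthalpy, above the separated molecules. Free energy is the next kind, and there we reach a 24.1 kcal/mol barrier at ωB97M-V/def2-TZVP//B3LYP-D3(BJ)/def2-SVP in the gas phase, in free energy (harmonic, 1 atm), above the separated molecules. Treating the low modes differently leads to a 25.3 kcal/mol barrier at ωB97M-V/def2-TZVP//B3LYP-D3(BJ)/def2-SVP in the gas phase, in free energy (low modes after Grimme, 1 atm), above the separated molecules. A change of standard state, with harmonic modes, leads to a 22.2 kcal/mol barrier at ωB97M-V/def2-TZVP//B3LYP-D3(BJ)/def2-SVP in the gas phase, in free energy (harmonic, 1 M), above the separated molecules. Applying both changes leads to a 23.4 kcal/mol barrier at ωB97M-V/def2-TZVP//B3LYP-D3(BJ)/def2-SVP in the gas phase, in free energy (low modes after Grimme, 1 M), above the separated molecules.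

The level of theory is the other thing you can vary: one set of structures, the saddle point and the minima on both sides as optimised at B3LYP-D3(BJ)/def2-SVP, gives a barrier in electronic energy above the separated molecules in the gas phase of 6.6 kcal/mol at B3LYP-D3(BJ)/def2-SVP, 10.2 kcal/mol at M06-2X/6-311+G(d,p), 4.6 kcal/mol at PBE0-D3(BJ)/def2-SVP, 8.5 kcal/mol at ωB97X-D/def2-SVP and 10.7 kcal/mol at ωB97M-V/def2-TZVP. Taking the geometry's own level as the reference, from B3LYP-D3(BJ)/def2-SVP to M06-2X/6-311+G(d,p)//B3LYP-D3(BJ)/def2-SVP the barrier, counted from the separated molecules, rises by 3.6 kcal/mol; both barriers are in electronic energy in the gas phase. Going on to the next functional, from B3LYP-D3(BJ)/def2-SVP to PBE0-D3(BJ)/def2-SVP//B3LYP-D3(BJ)/def2-SVP the barrier, counted from the separated molecules, falls by 2.0 kcal/mol; both barriers are in electronic energy in the gas phase. Finally, from B3LYP-D3(BJ)/def2-SVP to ωB97X-D/def2-SVP//B3LYP-D3(BJ)/def2-SVP the barrier, counted from the separated molecules, rises by 1.9 kcal/mol; both barriers are in electronic energy in the gas phase.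

Last comes where the step leads. The path ends with a reaction energy of -40.4 kcal/mol at ωB97M-V/def2-TZVP//B3LYP-D3(BJ)/def2-SVP in the gas phase, in electronic energy, between the minima at the two ends of the path. The geometry's own level has a reaction energy of -38.4 kcal/mol at B3LYP-D3(BJ)/def2-SVP in the gas phase, in electronic energy, between the minima at the two ends of the path. The separate molecules show a reaction energy of -48.9 kcal/mol at ωB97M-V/def2-TZVP//B3LYP-D3(BJ)/def2-SVP in the gas phase, in electronic energy, between the separate, relaxed molecules of the two sides. The blind forecast of -42.0 kcal/mol for the reaction energy in electronic energy between the separate, relaxed molecules of the two sides at ωB97M-V/def2-TZVP//B3LYP-D3(BJ)/def2-SVP in the gas phase was 6.9 kcal/mol too high.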